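`FC(F)(F)[C:2]([CH:4]=[C:3]=[O:1])=[O:5].FC(F)(F)[C:9]#[CH:6]>>FC(F)(F)[c:2]1[cH:4][c:3](=[O:1])[cH:6][c:9](C(F)(F)F)[o:5]1`

`FC(F)(F)[C:2]([CH:4]=[C:3]=[O:1])=[O:5].CS[C:9]#[CH:6]>>CS[c:9]1[o:5][c:2](C(F)(F)F)[cH:4][c:3](=[O:1])[cH:6]1`

The two reactions drawn here belong to one class: read from left to right, each is a [4+2] cycloaddition of an alpha-oxoketene with an alkyne to a 4H-pyran-4-one.

The single change between the two structures lies on the alkyne: the trifluoromethyl member carries a trifluoromethyl group on C9, and the methylthio member carries a methylthio group on that atom. The other reactant is identical in both members. Its ketene unit is the chain O1, C3, C4, with C3 as the central carbon; C4 bears one hydrogen and is bonded to C2, a carbonyl carbon that holds O5 and a trifluoromethyl group of its own. The alkyne is terminal: C6 bears a hydrogen and is triply bonded to C9. In each member two bonds form: O5-C9 joins the carbonyl oxygen to the substituted alkyne carbon, and C3-C6 joins the central ketene carbon to the terminal alkyne carbon. No bond breaks. C2-C4 rises to a double bond, O5-C2 drops to a single bond, C4-C3 drops to a single bond, and C9-C6 becomes a double bond. The varied group therefore sits directly on a reacting atom, C9, an end of the new O5-C9 bond. Each product is a six-membered ring of O5, C2, C4, C3, C6 and C9, with O1 as the carbonyl oxygen on C3. The product of the trifluoromethyl member has trifluoromethyl groups on C2 and C9; that of the methylthio member has a trifluoromethyl group on C2 and a methylthio group on C9.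

The two barriers have one kind of zero: the separated molecules; two barriers that lie 1.0 kcal/mol or less apart count as too close to call; both media are asked on one set of geometries, optimised in the gas phase; the kind of energy and the level stay the same throughout: electronic energy, at B3LYP-D3(BJ)/def2-SVP.

The trifluoromethyl member's barrier stands at 14.8 kcal/mol and the methylthio member's at 2.1 kcal/mol in the gas phase; the gap is 12.7 kcal/mol, and the lower barrier is the methylthio member's.

The trifluoromethyl member comes to a barrier of 17.1 kcal/mol in a conductor-like polarizable continuum model of acetonitrile, the methylthio member to one of 4.5 kcal/mol; the methylthio member's is the lower by 12.6 kcal/mol.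

Between the gas phase and the conductor-like model of acetonitrile the two barriers move by +2.3 kcal/mol (the trifluoromethyl member) and +2.4 kcal/mol (the methylthio member); the gap between the two, counted as the methylthio member's barrier less the trifluoromethyl member's, changes from -12.7 kcal/mol to -12.6 kcal/mol, by 0.1 kcal/mol.

Taking the counted pairs of the class together, 299 pairs of 216 reactions, the same change of medium moves a barrier by 2.6 kcal/mol in the median and a pair's gap by 0.4 kcal/mol, sizes without sign; eight of ten gaps move by 0.7 kcal/mol or less; where the gap is called in the gas phase, in 196 pairs, the order holds in the conductor-like model of acetonitrile in 170, turns in 2 and is too close to call in 24; this pair is among those counted.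

Where a further pair of the class comes in, the gap in the gas phase stands for the gap in the conductor-like model of acetonitrile, give or take 0.7 kcal/mol in eight cases of ten; a single barrier is another matter: its median move, 2.6 kcal/mol, is at least twice the gap's, 0.4 kcal/mol; these numbers are on the change of medium alone, not on how true the continuum model is.

With 0.1 kcal/mol, the move of this pair's gap lies within the 0.7 kcal/mol that eight of ten keep; the pair's order holds: the methylthio member has the lower barrier in the gas phase and in the conductor-like model of acetonitrile.

How often such an estimate holds was counted on some computed cases of the class; for further cases it may hold less often.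

Outside that comparison, on the same geometries, the more reliable ωB97M-V/def2-TZVP gives gas-phase barriers of 22.8 kcal/mol for the trifluoromethyl member and 9.8 kcal/mol for the methylthio member.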